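`Cl/[CH:7]=[CH:8]/[CH:5]=[CH2:6].O=C1C=CC(=O)[CH:3]=[C:4]1F>>O=C1C=CC(=O)[C@@H:3]2[CH2:6][CH:5]=[CH:8][C@H:7](Cl)[C@:4]12F`

`Cl/[CH:7]=[CH:8]/[CH:5]=[CH2:6].O=C1C=CC(=O)[CH:3]=[C:4]1Cl>>O=C1C=CC(=O)[C@H:3]2[CH2:6][CH:5]=[CH:8][C@@H:7](Cl)[C@@:4]12Cl`

The two reactions drawn here belong to one class: read from left to right, each is a Diels-Alder reaction.

Same in both: the diene, a butadiene whose four carbons run C6, C5, C8, C7, with a bare methylene end at C6 and a chlorine on the other end, C7. Also the same: the benzoquinone ring of the partner, with its two carbonyl groups and the ring double bond C3-C4 that reacts; the second ring double bond stays as it is. Two bonds form in each reaction, C6-C3 and C7-C4, and none breaks as drawn. C3-C4 drops to a single bond, as do C6-C5 and C8-C7, and C5-C8 rises to a double bond. The one group that changes sits on C4: fluorine in the fluoro member, chlorine in the chloro member. C3 carries hydrogen in both. So the varied group stands directly on an atom that gains a bond. Each product is a fused bicycle: a new six-membered ring of C3, C6, C5, C8, C7 and C4, with its double bond at C5-C8, shares the C3-C4 edge with the old quinone ring. C4 is now a ring-fusion carbon holding the halogen, bonded to C7, which keeps the diene's chlorine.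

Both kinds of energy are computed on one set of geometries, optimised at B3LYP-D3(BJ)/def2-SVP, with the harmonic frequencies from there; which barrier is the lower is said only for gaps over 1.0 kcal/mol; both members' barriers are counted from the separated molecules; the level and the medium stay the same throughout: B3LYP-D3(BJ)/def2-SVP, in the gas phase; 298.15 K and 1 atm, ideal gas, are the conditions of the free energies; from two separated molecules a barrier in free energy also counts the free motion that is lost when the two move as one at the saddle point, which the electronic energy leaves out.

In electronic energy the calculation gives 8.4 kcal/mol for the fluoro member and 6.2 kcal/mol for the chloro member; the gap is 2.2 kcal/mol, and the lower barrier is the chloro member's.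

In free energy, the fluoro member has a barrier of 23.6 kcal/mol and the chloro member one of 21.7 kcal/mol, a gap of 1.9 kcal/mol with the chloro member as the lower.

With the change of the kind of energy the fluoro member's barrier moves by +15.2 kcal/mol and the chloro member's by +15.5 kcal/mol; the chloro member's barrier less the fluoro member's makes a gap of -2.2 kcal/mol before the change and of -1.9 kcal/mol after, a move of 0.3 kcal/mol.

Taking the counted pairs of the class together, 3,505 pairs of 3,749 reactions, barriers move by 15.0 kcal/mol in the median, gaps by 0.3 kcal/mol, each taken without its sign; in eight of ten pairs the gap moves by 0.7 kcal/mol at most; where the gap is called in electronic energy, in 2,051 pairs, the order holds in free energy in 1,832, turns in 1 and is too close to call in 218; this pair is one of those counted.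

With a further pair of the class in view, the gap in free energy is estimated as the gap in electronic energy, plus or minus 0.7 kcal/mol in eight cases of ten; against a gap's 0.3 kcal/mol, a barrier's own median move is 15.0 kcal/mol: twice as much or more; these numbers leave aside how near the harmonic treatment comes to the truth.

The gap of this pair moves by 0.3 kcal/mol, which lies within the 0.7 kcal/mol that covers eight cases of ten; the order of the two holds, with the chloro member the lower in electronic energy as in free energy.

How often such an estimate holds was counted on some computed cases of the class; for further cases it may hold less often.

Outside that comparison, on the same geometries, the more reliable ωB97M-V/def2-TZVP gives electronic barriers of 16.0 kcal/mol for the fluoro member and 14.2 kcal/mol for the chloro member.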